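The bonds to be broken in `COc1ccc([C:8]2=[CH:7][C@@H:2](C)[C:4](=O)[O:6][CH2:3]2)cc1>>COc1ccc([C:8](/[CH:7]=[CH:2]/C)=[CH2:3])cc1.O=[C:4]=[O:6]` are C2-C4 and C3-O6, and every bond to be made is a double bond between atoms already joined. As drawn, from left to right, this step is a retro-hetero-Diels-Alder loss of carbon dioxide from a 3,6-dihydro-2-pyranone to a diene. The reactant has a six-membered ring of five carbons and one oxygen. C4 is the carbonyl carbon of a cyclic ester, O6 is its ring oxygen, and C3 is the methylene carbon that ties O6 to C8. C8 bears a phenyl ring with a methoxy group para to it, and it stands in a double bond to C7, which carries one hydrogen. C2 lies between C7 and C4 and carries one hydrogen and a methyl group; it is the one stereocentre of the reactant as drawn. Carbon dioxide holds C4, O6 and the carbonyl oxygen, and in it O6-C4 rises to a double bond. The remaining ring carbons form the open chain of the diene, where C7-C8 drops to a single bond, while C2-C7 and C8-C3 each rise to a double bond. C3 is a methylene end with two hydrogens, and C8 carries the methoxyphenyl group at an inner position of the chain. The C2-C7 double bond is drawn trans, with the methyl group and C8 on opposite sides, and C2 is a stereocentre in the reactant alone. The level is B3LYP-D3(BJ)/def2-SVP throughout, and the kind of energy is electronic; a solvent model enters by single points alone, on the geometries optimised in the gas phase; the zero of every barrier is the reactant at its lowest located minimum. In the gas phase this step's barrier is 39.5 kcal/mol; in a conductor-like polarizable continuum model of acetonitrile it is 38.0 kcal/mol: a change of -1.5 kcal/mol. In the class as counted, 493 steps, the barrier shifts by a median of -2.4 kcal/mol, in eight of ten steps by -4.2 kcal/mol to -0.8 kcal/mol; this step is one of the counted; it lies within that span. When a further step of the class is taken up, take 2.4 kcal/mol off its barrier in the gas phase to estimate the one in the conductor-like model of acetonitrile, the margin being 1.8 kcal/mol, the span's greatest distance from the median; the margin is on the shift alone, not on how true the continuum model is; more than half of the median shift is margin here (1.8 kcal/mol of 2.4 kcal/mol): the direction carries to a further step, the size much less so. On the present step 39.5 kcal/mol less 2.4 kcal/mol comes out at 37.1 kcal/mol; the calculation in the conductor-like model of acetonitrile gives 38.0 kcal/mol, a distance of 0.9 kcal/mol, inside the margin; without the 2.4 kcal/mol of the rule the gap is 1.5 kcal/mol.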